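`C1CC1/[CH:4]=[CH:5]/[CH:3]=[CH2:9].C=C[CH:6]=[O:2]`

Six atoms make up the ring in which the bonds change: C4, C5, C3 and C9 from one molecule, C6 and O2 from the other. The whole scheme, with those atoms labelled, is `C1CC1/[CH:4]=[CH:5]/[CH:3]=[CH2:9].C=C[CH:6]=[O:2]>>C=C[C@@H:6]1[CH2:9][CH:3]=[CH:5][C@H:4](C2CC2)[O:2]1`.

One molecule is the open-chain diene `C1CC1/[CH:4]=[CH:5]/[CH:3]=[CH2:9]`. Read along the chain, it runs from the methylene end C9 to C3, then C5, then C4. C3 and C5 each carry one hydrogen. C4 carries one hydrogen and a cyclopropyl group, a three-membered carbon ring, and the double bond between C4 and C5 is drawn trans.

The other molecule is acrolein, `C=C[CH:6]=[O:2]`, an aldehyde. Its carbonyl carbon C6 holds one hydrogen and a vinyl group, and its carbonyl oxygen is O2. The reaction uses the carbon-oxygen double bond, and the double bond of the vinyl group stays as drawn.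

Two new bonds close the ring. C9-C6 forms between the methylene end of the diene and the carbonyl carbon, and C4-O2 forms between the cyclopropyl-bearing end and the carbonyl oxygen. C6-O2 drops to a single bond. C9-C3 drops to a single bond, and C5-C4 drops to a single bond as well. C3-C5 rises to a double bond, the one double bond left in the new ring. The approach of the two molecules on this path is endo.

The product is `C=C[C@@H:6]1[CH2:9][CH:3]=[CH:5][C@H:4](C2CC2)[O:2]1`, a six-membered ring of five carbons and one oxygen. Going round it, the atoms are O2, C6, C9, C3, C5 and C4, then back to O2. The vinyl group stays on C6, a ring carbon next to the oxygen. The cyclopropyl group stays on C4, the ring carbon on the other side of the oxygen, and its three-membered ring is intact. C9 ends as the methylene group of the ring, between C6 and C3. C4 and C6 are both stereocentres, each drawn with a defined configuration.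

This reaction's class has a card, which rests on 33 reactions of our own computing; each is, as drawn, a hetero-Diels-Alder reaction of a diene with a heterodienophile, and has a path that joins its two ends; all of them are computed here along the path that takes the endo approach, and pair butadiene or a 1-substituted open-chain diene with an aliphatic aldehyde. At ωB97M-V/def2-TZVP//B3LYP-D3(BJ)/def2-SVP in the gas phase, all energies are electronic; a barrier counts from the separated molecules. The card's barriers have a median of 26.2 kcal/mol; eight of ten lie between 22.6 kcal/mol and 29.4 kcal/mol. Tried on its own members, each left out in turn, the median of the others misses the calculated barrier by 2.4 kcal/mol on the mean; 55% of these estimates lie within two kcal/mol. Made without this reaction, the estimate is 26.4 kcal/mol. Its calculated barrier is 23.9 kcal/mol. Among the card's barriers this one lies inside the span that holds eight of ten. The estimate is 2.5 kcal/mol too high; this miss is about as large as the card's mean error, 2.4 kcal/mol. At the saddle point, for C9-C6 eight of ten of the card's reactions have 1.99 Å to 2.15 Å, the card estimates 2.06 Å, and the calculation gives 1.99 Å; for C4-O2 eight of ten of the card's reactions have 1.87 Å to 2.05 Å, the card estimates 1.97 Å, and the calculation gives 2.05 Å. Judged by how far the bond changes have come, the transition state is central.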